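A methyl group and a phenyl group sit on the two ends of one reactant, and a methyl group and a hydrogen sit on the two ends of the other: `C[C:7]#[N+:4][N-:6]c1ccccc1.C[C:3]#[CH:5]>>C[c:7]1[n:4][n:6](-c2ccccc2)[cH:5][c:3]1C`. As drawn, from left to right, this step is a 1,3-dipolar cycloaddition of a nitrile imine to an alkyne.

Which atoms of the nitrile imine take part? Its chain runs C7, N4, N6. C7 carries a methyl group and is drawn with a triple bond to N4, which bears the formal positive charge. N6 bears the formal negative charge and carries the phenyl group.

Which atoms of the alkyne take part? A triple bond joins C3, which carries the methyl group, to C5, which carries a hydrogen.

Which bonds are new? C7-C3 forms between the two carbons that bear methyl groups. N6-C5 forms between the nitrogen that bears the phenyl group and the carbon that bears the hydrogen.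

What does the product look like? It is a five-membered ring with two neighbouring nitrogens, and it carries no formal charges: `C[c:3]1[cH:5][n:6](-c2ccccc2)[n:4][c:7]1C`. C7-N4 and C3-C5, each drawn triple in its reactant, stand there as bonds of the ring.

The barriers told here are electronic energies, all at B3LYP-D3(BJ)/def2-SVP; the geometries are those optimised in the gas phase, and a solvent model enters by single-point energies on them; every barrier is taken from the separated molecules. This step has a barrier of 6.3 kcal/mol in the gas phase and one of 7.9 kcal/mol in a conductor-like polarizable continuum model of acetonitrile: a change of +1.6 kcal/mol. In the class as counted, 341 steps, the median shift of the barrier is +2.1 kcal/mol; eight of ten lie between +1.3 kcal/mol and +3.1 kcal/mol; this step, itself counted, lies within that span. If a further step of this class is in question, its barrier in the gas phase plus 2.1 kcal/mol stands for the one in the conductor-like model of acetonitrile, the margin being 1.0 kcal/mol, the farthest that the span runs from its median; that margin is on the change of medium alone. This step's barrier by the rule is 6.3 kcal/mol plus 2.1 kcal/mol, which is 8.4 kcal/mol, and the calculation in the conductor-like model of acetonitrile has 7.9 kcal/mol; the gap, 0.5 kcal/mol, lies inside the margin; the barrier in the gas phase, left as it is, lies 1.6 kcal/mol from the value computed in the conductor-like model of acetonitrile.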